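A blind forecast of this step starts from the drawn structures, the bonds that change, the level of theory and the medium, and it has no number of the calculation to go on. As drawn, the reaction is `C[N+:9](=[CH2:2])[CH2-:5].C[C:3]#[C:7]C1CCC1>>C[N:9]1[CH2:2][C:3](C)=[C:7](C2CCC2)[CH2:5]1`.

As drawn, from left to right, this step is a 1,3-dipolar cycloaddition of an azomethine ylide to an alkyne.

More exactly, partner A is `[CH2:2]=[N+:9]([CH2-:5])C`, which bears C2, C5 and N9, and partner B is `C[C:3]#[C:7]C1CCC1`, which bears C3 and C7. In partner A, N9 bears a methyl group and a formal positive charge, and its two neighbours C2 and C5 are methylene ends, with the formal negative charge drawn on C5. In partner B, a triple bond joins C3 and C7, C3 bears a methyl group, and C7 bears a cyclobutyl ring. The new bonds C2-C3 and C5-C7 form in the same step, and a five-membered ring closes. C2-N9 drops to a single bond, and C3-C7 appears in the product as the double bond of the ring.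

The forecaster reasoned that partner A should be small and electron-rich with a high-lying filled orbital, given only a methyl group on nitrogen and hydrogens on both ends. It reasoned that the two mild donors on partner B would leave its empty orbital unlowered and the match between the partners only moderate. The forecaster concluded that dipoles of this kind should still react with a low barrier. The forecaster expected the two forming bonds to be nearly equal, given a symmetric dipole and an alkyne with only two alkyl groups. The forecaster thought the cyclobutyl group would hinder approach at C7 a little, so C5-C7 should stand slightly longer than C2-C3. The forecaster judged that a low barrier and a strongly exothermic ring closure should mean an early transition state with both forming bonds still long.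

Now the calculation. What follows is electronic energy at ωB97M-V/def2-TZVP on geometries from B3LYP-D3(BJ)/def2-SVP in the gas phase, with each barrier counted from the separated molecules, wherever nothing else is named. For the step as a whole, the computed result is a reaction energy of -84.9 kcal/mol in electronic energy between the separate, relaxed molecules of the two sides at ωB97M-V/def2-TZVP//B3LYP-D3(BJ)/def2-SVP in the gas phase. The climb to the saddle point amounts to a barrier of 2.0 kcal/mol in electronic energy above the separated molecules at ωB97M-V/def2-TZVP//B3LYP-D3(BJ)/def2-SVP in the gas phase. The blind forecast of 8.5 kcal/mol for the barrier in electronic energy above the separated molecules at ωB97M-V/def2-TZVP//B3LYP-D3(BJ)/def2-SVP in the gas phase lies 6.5 kcal/mol over the calculated value.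

The geometry of that saddle point comes next. The new ring bond between C2 and C3 ends up as C2-C3 at 1.51 Å at the product end of the path, and the optimised saddle point has C2-C3 at 2.49 Å at the transition state. The forecast of 2.24 Å for C2-C3 is 0.25 Å shorter than the calculated value. The other new ring bond runs to C5-C7 at 1.51 Å at the product end of the path, and the saddle point has C5-C7 at 2.52 Å at the transition state. The forecast of 2.30 Å for C5-C7 is 0.22 Å shorter than the calculated value. Side by side, C2-C3 at the transition state, 2.49 Å, and C5-C7, 2.52 Å, are about the same.

The electrons give a second view of the same structure. By bond order is meant the Wiberg bond order in the IAO basis, by charge the IAO charge, at B3LYP-D3(BJ)/def2-SVP. The forming bonds carry a C2-C3 bond order of 0.20 at the transition state and a C5-C7 bond order of 0.20. Inside partner A the saddle point has a C2-N9 bond order of 1.34 and an N9-C5 bond order of 1.35. Between the alkyne carbons of partner B stands a C3-C7 bond order of 2.56.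

Charge passes between the partners as well: partner A has given up 0.12 e of charge at the transition state, and partner B has taken up 0.12 e of charge at the transition state. One end of partner A opens the path with -0.39 e on C2 at the reactant end of the path and reaches -0.31 e on C2 at the transition state. Its other end has -0.38 e on C5 at the reactant end of the path and then -0.31 e on C5 at the transition state.

How far has the step come at the saddle point? C2-C3 has covered 20% of the way to its product bond order, and C5-C7 has covered 19% of the way to its product bond order. The two forming bonds have made 19% of their change in bond order on average, and C2-C3 and C5-C7 are about equally far along at the transition state. The path has a single stage. On the position of the saddle point along that path, the blind forecast that the transition state would be early holds: the saddle point is early.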